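The bonds to be made and broken are named by the atom labels of the reaction as drawn: `O=C[C:4]#[N+:9][S-:2].COC(=O)[C:3]#[C:8]C(F)(F)F>>COC(=O)[c:3]1[c:4](C=O)[n:9][s:2][c:8]1C(F)(F)F`. The step drawn here, read from left to right, is a 1,3-dipolar cycloaddition of a nitrile sulfide to an alkyne. Two bonds are new on the product side, C4-C3 and S2-C8, and each joins an atom of one reactant to an atom of the other. No drawn bond breaks outright. The triple bond C4-N9 of the nitrile sulfide drops to a double bond in the product, and the triple bond C3-C8 of the alkyne drops to a double bond too. The nitrile sulfide is an open chain of three atoms, C4, N9 and S2, with a formal positive charge on N9 and a formal negative charge on the terminal sulfur S2. Its other end, C4, carries a formyl group. The alkyne has two different ends: a methyl ester group on C3 and a trifluoromethyl group on C8. The drawing pairs the ends one way: C3, with the ester group, bonds to C4, with the formyl group, and C8, with the trifluoromethyl group, bonds to S2. The product is one neutral molecule, an isothiazole, whose five-membered ring runs C3, C4, N9, S2, C8. Its ester and formyl groups stand on neighbouring ring atoms. Energies, geometries and harmonic frequencies alike come from B3LYP-D3(BJ)/def2-SVP, gas phase; both reaction energies are differences between the separate, relaxed molecules of the two sides, product side less reactant side; the class is one in which two molecules become one; each species counts as an ideal gas at 1 atm, 298.15 K. This step's reaction energy: -88.8 kcal/mol in electronic energy, -69.2 kcal/mol in free energy; the correction is +19.6 kcal/mol. The entropy term alone comes to +17.1 kcal/mol: the product is one molecule where two moved and turned freely, and that motion is now vibration; beside the entropy term stands +2.5 kcal/mol of zero-point energy and thermal enthalpy. For the 22,021 computed steps of whatever class in which two molecules become one, the largest with 28 non-hydrogen atoms, +18.1 kcal/mol is the median correction, and from +16.1 kcal/mol to +19.7 kcal/mol lie four in five; for a step whose class is not counted, that gives: electronic reaction energy plus 18.1 kcal/mol, margin 2.0 kcal/mol. The margin is too narrow for some kinds of joining, though, whose correction is only about 15 kcal/mol. For the 396 steps counted in this class alone the correction has a median of +17.4 kcal/mol and spans +15.9 kcal/mol to +19.4 kcal/mol in four cases of five; this step lies over that range. For a further step of the class: add 17.4 kcal/mol to its electronic reaction energy to obtain the one in free energy; margin 2.0 kcal/mol, that range's farthest reach from its median; both margins are on the correction between the two kinds of energy, neither on the level's own error. For this step the count of molecules alone leads to -70.7 kcal/mol, the calculation to -69.2 kcal/mol: a gap of 1.5 kcal/mol, inside the count's margin of 2.0 kcal/mol. With the class's median instead, -88.8 kcal/mol plus 17.4 kcal/mol makes -71.4 kcal/mol, 2.2 kcal/mol away from the computed -69.2 kcal/mol, outside the class's margin of 2.0 kcal/mol; of the two the rule by the count of molecules lands nearer. For steps much like this one the more reliable ωB97M-V/def2-TZVP puts the electronic reaction energy about 8 kcal/mol lower than B3LYP-D3(BJ)/def2-SVP does, which would make it about -97 kcal/mol for this step.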